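What can be read off the drawing before any number is asked for? The reactant is `C[N:6]([CH2:5][CH:1]=[CH2:4])[C:7](c1ccccn1)=[CH2:9]`. N6 carries three groups: a methyl group, the allyl chain that starts at C5, and the vinyl carbon C7. C7 in turn bears a pyridyl ring and is drawn with a double bond to the methylene end C9. The allyl chain runs from C5 through C1 to the terminal methylene C4. The product is `C/[N:6]=[C:7](/c1ccccn1)[CH2:9][CH2:4][CH:1]=[CH2:5]`.

Which bonds have to change to get from one drawing to the other? C9-C4 forms. N6-C5 breaks. C7-N6 rises to a double bond and C5-C1 rises to a double bond. C9-C7 drops to a single bond, and C1-C4 drops to a single bond. The reacting atoms C9, C7, N6, C5, C1 and C4 form a ring of six atoms at the transition state, and its shape in this calculation is a boat.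

What would one expect from the structures alone? The forecaster reasoned that the six atoms would shift their bonds in a single smooth stage with no intermediate. It reasoned that the product imine would be strongly stabilised by the pyridyl ring next to the new double bond. The forecaster concluded that a step so strongly downhill should have an early transition state. The forecaster judged the bond from nitrogen to the allyl chain to be the weaker and more polarisable of the two. It expected that bond to give way before the two carbon termini had come close. The forecaster thought the boat shape would add a penalty to the usual cost of such a rearrangement, and it guessed the barrier on that basis.

Before any energy can be weighed, what does an energy mean here? The convention is this: unless something else is named, an energy here is an electronic energy at B3LYP-D3(BJ)/def2-SVP in the gas phase, and a barrier is counted from the minimum at the reactant end of the path. And what does a bond order mean? Throughout, the bond orders are of Wiberg's kind, in the IAO basis.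

Where do the two changing bonds stand at the top of the path? The optimised path shows that at 46% of the stretch of the path in which the bonds change the electronic energy at B3LYP-D3(BJ)/def2-SVP in the gas phase is 36.2 kcal/mol above the minimum at the reactant end of the path, with C9-C4 at 2.37 Å (bond order 0.32), N6-C5 at 2.13 Å (0.40). That is also where the saddle point lies: the transition state comes at 46% of the stretch of the path in which the bonds change. On its position: the blind forecast that the transition state would be early does not hold: judged by how far the bond changes have come, the transition state is central.

How high is the top? The path's own value is a 36.2 kcal/mol barrier in electronic energy above the minimum at the reactant end of the path at B3LYP-D3(BJ)/def2-SVP in the gas phase. A single-point energy on the same geometries yields a 42.0 kcal/mol barrier in electronic energy above the minimum at the reactant end of the path at ωB97M-V/def2-TZVP//B3LYP-D3(BJ)/def2-SVP in the gas phase. As to the height, the blind forecast of 30.0 kcal/mol for the barrier in electronic energy above the minimum at the reactant end of the path at B3LYP-D3(BJ)/def2-SVP in the gas phase was 6.2 kcal/mol too low.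

Which bond moves when? For the breaking bond, N6-C5 reaches half of its change at 40% of the stretch of the path in which the bonds change; for the forming bond, C9-C4 reaches half of its change at 59% of that stretch. The blind forecast that N6-C5 would change before C9-C4 along the path holds: along the path N6-C5 changes before C9-C4.

What is left to look at near the product end? The carbon-carbon contact and the nitrogen-carbon gap are the things to check there: at 96% of the stretch of the path in which the bonds change the electronic energy at B3LYP-D3(BJ)/def2-SVP in the gas phase is 9.2 kcal/mol above the minimum at the reactant end of the path, with C9-C4 at 1.73 Å (bond order 0.89), N6-C5 at 2.59 Å (0.03). Regarding the number of stages, the blind forecast that the path would run in one stage holds: the path has a single stage.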